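Let us put the step on the board and take it slowly: `[O:2]([c:5]1[cH:11][n:8][cH:10][c:3](SCC(=O)O[C@H]2[C@]3(C)[C@@H](CC[C@@]4([C@H]3C(CC4)=O)[C@H]([C@H](O)[C@](C=C)(C2)C)C)C)[cH:6]1)[CH2:12][CH:9]=[CH2:7]>>C([C@]1(C)C[C@H]([C@@]2(C)[C@H]3[C@@](CC[C@H]2C)(CCC3=O)[C@@H](C)[C@@H]1O)OC(CS[C:3]1=[CH:10][N:8]=[CH:11][C:5]([C@@H:6]1[CH2:7][CH:9]=[CH2:12])=[O:2])=O)=C`

Seeing only these structures, the forecaster thought of a concerted, thermally allowed six-electron shift of the allyl group. The forecaster reasoned that the large ester part of the molecule should act only as a spectator.

The reaction is the Claisen rearrangement of an allyl aryl ether.

Let us read the labels off the drawing before anything else. The ring holds the nitrogen N8 between C10 and C11. O2 sits on ring carbon C5 and carries the allyl chain, with C12 on oxygen, then C9, then the terminal C7. C3 carries a sulfur, and from that sulfur a methylene and an ester group run out to the large polycyclic part. C6 is the ring carbon between C3 and C5, and it bears one hydrogen. In the product C7-C6 forms and C12-O2 breaks. C6 now bears its hydrogen and C7. O2-C5 becomes a double bond, C9-C12 turns into a double bond, and C7-C9 turns into a single bond. In the ring of the product, C3-C6 and C5-C6 are single bonds, and we draw double bonds for C10-C3 and C11-N8.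

What should we write beside the arrow with only this in hand? The forecaster reasoned that the barrier should resemble that of allyl phenyl ether in the gas phase. The forecaster argued that the ring should give up much of its benzene-like character at the saddle point. In the forecaster's view, C6 should be an electron-poor position para to the nitrogen, offering the alkene terminus little help. The forecaster expected mild donation and a small cost from the sulfur on C3. It thought that the sulfur might also slightly stabilise the developing dienone. It reasoned that these effects should roughly cancel and leave the barrier close to that of the parent ether.

And the geometry? The forecaster expected a somewhat dissociative transition state. It reasoned that an uphill product should put the departure of oxygen fairly late, with C12-O2 strongly stretched. It expected C7-C6 to be the longer of the two, since a ring carbon should be a reluctant partner.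

Now we turn to the calculation. The origin of both geometries and energies is OrbMol v2, which is a neural network potential. The zero is the minimum on the reactant side, with gas-phase electronic energy.

How high is the climb? For the step as drawn the calculation shows a barrier of 40.0 kcal/mol. The blind forecast of 36.5 kcal/mol for the barrier ended up 3.5 kcal/mol too low. Next on the board comes a reaction energy that comes to 11.9 kcal/mol from the first minimum to the last. The path was followed from a single initial conformer.

Now the saddle point itself. The Wiberg bond orders come from GFN2-xTB. Around C5 and C6 we read an O2-C5 bond order of 1.44 at the transition state, a C5-C6 bond order of 1.20 and a C3-C6 bond order of 1.22. Around N8 the computed structure has a C11-N8 bond order of 1.62, an N8-C10 bond order of 1.26 and a C10-C3 bond order of 1.56. In the allyl chain we write a C9-C12 bond order of 1.49 and a C7-C9 bond order of 1.44. The two bonds at the heart of the step show a C7-C6 bond order of 0.37 and a C12-O2 bond order of 0.32.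

Now the distances. The product has C7-C6 of length 1.56 Å at the path's end, and the saddle point has a C7-C6 length of 2.12 Å at the transition state. The forecast of 2.30 Å for C7-C6 lay 0.18 Å too long. On the bond to oxygen, the reactant has a C12-O2 length of 1.43 Å at the start of the path, and the saddle point has a C12-O2 length of 2.07 Å at the transition state. The forecast of 2.12 Å for C12-O2 came out 0.05 Å too long. The potential approximates ωB97M-V with def2-TZVPD. The energy of the saddle point was lowered by three tenths of a kcal/mol, a shift fitted to DFT on similar steps.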